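Question: in the step `COC[C:1]#[N+:8][S-:9].Fc1cccc([CH:3]=[O:7])c1>>COC[C:1]1=[N:8][S:9][O:7][C@@H:3]1c1cccc(F)c1`, which bonds change, and what barrier does the calculation give for it at each of two levels of theory, and where does that step stand among the steps of its class?

The bonds to be made are C1-C3 and S9-O7, and the bonds whose drawn order is reduced are C1-N8, triple on the left, and C3-O7, double on the left.

As drawn, from left to right, this step is a 1,3-dipolar cycloaddition of a nitrile sulfide to a carbonyl group. This way round is one of two ways in which these two partners could add; calculation alone does not settle which way such partners take in an experiment.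

The first partner, `COC[C:1]#[N+:8][S-:9]`, holds the open chain C1, N8, S9: C1 carries a methoxymethyl group and is triple-bonded to N8, N8 bears a formal positive charge, and the terminal S9 bears a formal negative charge. The second partner, `[O:7]=[CH:3]c1cccc(F)c1`, is an aldehyde: C3 carries one hydrogen and a benzene ring and is double-bonded to O7, and that ring has a fluorine atom meta to C3. C1 and S9 are the two ends of the nitrile sulfide unit, and C3 and O7 are the two atoms of the carbonyl group. The ends pair C1 with C3 and S9 with O7.

In the product, `COC[C:1]1=[N:8][S:9][O:7][C@@H:3]1c1cccc(F)c1`, the new ring has five members, C1, N8, S9, O7 and C3, and N8 and S9 carry no formal charge. C1 now bears the methoxymethyl group, C3 and a double bond to N8; C3 now bears hydrogen, the fluorinated benzene ring, C1 and O7, and it is a stereocentre drawn in one configuration.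

Geometries from B3LYP-D3(BJ)/def2-SVP; on them electronic energies in the gas phase, barriers from the separated molecules. -10.5 kcal/mol: by so much this step's barrier moves from B3LYP/def2-SVP, 22.1 kcal/mol, to B3LYP-D3(BJ)/def2-SVP, 11.6 kcal/mol. The moves of 52 steps computed alike in its class have the median -7.7 kcal/mol; between -9.1 kcal/mol and -6.0 kcal/mol fall eight of ten moves: this step lies under the lower end of that span. The B3LYP-D3(BJ)/def2-SVP barrier of a next step computed alike is estimated from its B3LYP/def2-SVP barrier by adding the class's median, and 1.7 kcal/mol is the allowance: it held in eight of ten or more of these steps. Taken as it is, this step's barrier at B3LYP/def2-SVP misses the one at B3LYP-D3(BJ)/def2-SVP by 10.5 kcal/mol; with the median added it reads 14.4 kcal/mol and misses by 2.8 kcal/mol: outside the allowance. This step is not among the 52 steps counted.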